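Which groups sit on the reacting atoms? The drawing settles that much: `CN(C)[c:7]1nc[cH:4][n:5][n:9]1.c1coc(C[C:8]#[CH:6])n1>>CN(C)[c:7]1nc[cH:4][c:8](Cc2ncco2)[cH:6]1.[N:5]#[N:9]`. In the six-membered ring on the left, C7 carries the dimethylamino group and is bonded to N9. N9 is bonded to N5, and N5 to C4, a ring carbon bearing a hydrogen. In the alkyne, C8 carries the methylene group that links it to the five-membered ring of oxygen and nitrogen, and C6 is the end bearing a hydrogen. The product shows C7-C6 and C4-C8 as new bonds, while C7-N9 and N5-C4 break, and N5 and N9 leave as dinitrogen. As drawn, from left to right, this step is a Diels-Alder reaction of a triazine or pyridazine with an alkyne in which dinitrogen leaves in the same kinetic step. From the saddle point the path followed at this level leads down to the aromatic ring and dinitrogen and passes the bicyclic adduct's geometry without stopping at a minimum.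

A sceptic asks next where the structures come from. The saddle point and the minima on both sides were optimised at B3LYP-D3(BJ)/def2-SVP, and every other level here is a single point on those structures. The setting, unless another is named: electronic energy, B3LYP-D3(BJ)/def2-SVP, the gas phase; a barrier is measured from the separated molecules. What does each other level do to the barrier, and how high does the barrier then stand?

For a change of basis set alone, set against B3LYP-D3(BJ)/def2-SVP, B3LYP-D3(BJ)/6-31G(d)//B3LYP-D3(BJ)/def2-SVP lowers the barrier, counted from the separated molecules, by 1.5 kcal/mol, both in electronic energy in the gas phase. For a change of functional on the original basis set, set against B3LYP-D3(BJ)/def2-SVP, PBE0-D3(BJ)/def2-SVP//B3LYP-D3(BJ)/def2-SVP lowers the barrier, counted from the separated molecules, by 3.2 kcal/mol, both in electronic energy in the gas phase. A third functional on that basis set comes next, and set against B3LYP-D3(BJ)/def2-SVP, ωB97X-D/def2-SVP//B3LYP-D3(BJ)/def2-SVP raises the barrier, counted from the separated molecules, by 2.6 kcal/mol, both in electronic energy in the gas phase. Keeping that functional and changing the basis set, set against B3LYP-D3(BJ)/def2-SVP, ωB97X-D/def2-TZVP//B3LYP-D3(BJ)/def2-SVP raises the barrier, counted from the separated molecules, by 5.9 kcal/mol, both in electronic energy in the gas phase. The remaining level pairs another functional with that same basis set, and set against B3LYP-D3(BJ)/def2-SVP, ωB97M-V/def2-TZVP//B3LYP-D3(BJ)/def2-SVP raises the barrier, counted from the separated molecules, by 2.7 kcal/mol, both in electronic energy in the gas phase.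

A shift is a difference, and the barriers themselves are still to be named. The calculation starts from a 22.4 kcal/mol barrier in electronic energy above the separated molecules at B3LYP-D3(BJ)/def2-SVP in the gas phase. Then comes a 20.9 kcal/mol barrier in electronic energy above the separated molecules at B3LYP-D3(BJ)/6-31G(d)//B3LYP-D3(BJ)/def2-SVP in the gas phase. Next stands a 19.2 kcal/mol barrier in electronic energy above the separated molecules at PBE0-D3(BJ)/def2-SVP//B3LYP-D3(BJ)/def2-SVP in the gas phase. The line continues with a 25.0 kcal/mol barrier in electronic energy above the separated molecules at ωB97X-D/def2-SVP//B3LYP-D3(BJ)/def2-SVP in the gas phase. After it comes a 28.3 kcal/mol barrier in electronic energy above the separated molecules at ωB97X-D/def2-TZVP//B3LYP-D3(BJ)/def2-SVP in the gas phase. The remaining level yields a 25.1 kcal/mol barrier in electronic energy above the separated molecules at ωB97M-V/def2-TZVP//B3LYP-D3(BJ)/def2-SVP in the gas phase.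

How far apart do the two sides of the reaction lie? The computed starting value is a -95.1 kcal/mol reaction energy in electronic energy between the separate, relaxed molecules of the two sides at B3LYP-D3(BJ)/def2-SVP in the gas phase. Then comes a -95.5 kcal/mol reaction energy in electronic energy between the separate, relaxed molecules of the two sides at B3LYP-D3(BJ)/6-31G(d)//B3LYP-D3(BJ)/def2-SVP in the gas phase. Next stands a -96.3 kcal/mol reaction energy in electronic energy between the separate, relaxed molecules of the two sides at PBE0-D3(BJ)/def2-SVP//B3LYP-D3(BJ)/def2-SVP in the gas phase. The line continues with a -97.2 kcal/mol reaction energy in electronic energy between the separate, relaxed molecules of the two sides at ωB97X-D/def2-SVP//B3LYP-D3(BJ)/def2-SVP in the gas phase. After it comes a -97.1 kcal/mol reaction energy in electronic energy between the separate, relaxed molecules of the two sides at ωB97X-D/def2-TZVP//B3LYP-D3(BJ)/def2-SVP in the gas phase. The remaining level yields a -98.1 kcal/mol reaction energy in electronic energy between the separate, relaxed molecules of the two sides at ωB97M-V/def2-TZVP//B3LYP-D3(BJ)/def2-SVP in the gas phase.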